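Take the reaction as drawn and read off what sits at its reacting atoms: `COC(=O)C[C:4]#[N+:7][S-:3].CO[C:1](C)=[CH2:8]>>COC(=O)C[C:4]1=[N:7][S:3][C@@:1](C)(OC)[CH2:8]1`. The step drawn here, read from left to right, is a 1,3-dipolar cycloaddition of a nitrile sulfide to an alkene.

Now, what do you have in the first molecule? Its carbon C4 bears one substituent, a methylene group, and that methylene group is joined to the carbonyl carbon of a methyl ester. So the ester group stands one atom away from C4 and touches none of the reacting atoms itself. From C4 the chain runs on through a triple bond to N7, which carries a formal plus charge, and from N7 to the terminal sulfur S3, which carries a formal minus charge and nothing else. And the second molecule? It is a small alkene. Its carbon C1 bears a methyl group and a methoxy group, attached through oxygen, while its other alkene carbon, C8, is a plain methylene end with two hydrogens.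

Which atom meets which? The labels tell you: two bonds form, C4-C8 and S3-C1. So the carbon end of the nitrile sulfide joins the methylene end of the alkene, and the sulfur end joins the substituted carbon. C8-C1 drops to a single bond. C4-N7 is drawn as a triple bond on the left and as a double bond on the right. What is new on the right? A five-membered ring of C4, N7, S3, C1 and C8, neutral as drawn, with both formal charges gone. C1 now bears S3, C8, the methyl group and the methoxy group, four different neighbours, and the product is drawn with one defined configuration there.

Barriers from the separated molecules, in electronic energy, in the gas phase, on geometries optimised at B3LYP-D3(BJ)/def2-SVP. This step's barrier is 2.5 kcal/mol at B3LYP-D3(BJ)/def2-SVP and 6.4 kcal/mol at B3LYP-D3(BJ)/def2-TZVP: it moves by +3.9 kcal/mol. That move has a median of +3.0 kcal/mol in its class (462 steps computed alike) and runs from +2.2 kcal/mol to +4.2 kcal/mol in eight of ten: this step lies inside that span. A next step of this class computed alike: its barrier at B3LYP-D3(BJ)/def2-SVP plus the class's median, give or take 1.2 kcal/mol, is what to expect at B3LYP-D3(BJ)/def2-TZVP: it held in eight of ten or more of these steps. For this step the sum is 5.5 kcal/mol and the barrier at B3LYP-D3(BJ)/def2-TZVP 6.4 kcal/mol: 0.9 kcal/mol apart, within the allowance; without the median added the miss is 3.9 kcal/mol; this step is one of the 462 steps counted.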